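In `CC(=O)[C:2]1=[CH:7][CH:1]=[CH:8][S:6][C:3]1(C)C>>CC(=O)[C:2](/[CH:7]=[CH:1]\[CH:8]=[S:6])=[C:3](C)C` the one bond that has to be broken is S6-C3, and the bonds whose drawn order has to change lie along the chain from S6 through C8, C1 and C7 to C2 and C3. As drawn, from left to right, this step is a six-electron ring opening of a 2H-thiopyran, in which the bond from sulfur to the saturated ring carbon breaks, to an open-chain thiocarbonyl compound with a cis middle double bond.

The reactant `CC(=O)[C:2]1=[CH:7][CH:1]=[CH:8][S:6][C:3]1(C)C` has a ring of six atoms: S6, C8, C1, C7, C2 and C3. S6 is joined to C8 and C3 and bears no hydrogen. The two ring double bonds are C2-C7 and C1-C8, linked through the single bond C7-C1. C2 carries an acetyl group, C3 carries two methyl groups, and C7, C1 and C8 each bear one hydrogen. No pair of atoms that is unbonded in the reactant becomes bonded. C3-C2 rises to a double bond, C7-C1 rises to a double bond and S6-C8 rises to a double bond, while C2-C7 drops to a single bond and C1-C8 drops to a single bond. In the product `CC(=O)[C:2](/[CH:7]=[CH:1]\[CH:8]=[S:6])=[C:3](C)C` S6 is a terminal atom bound to C8 alone, and C3 is a doubly bonded carbon with its two methyl groups.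

Barriers from the reactant at its lowest located minimum, in electronic energy, in the gas phase, on geometries optimised at B3LYP-D3(BJ)/def2-SVP. +0.8 kcal/mol: by so much this step's barrier moves from M06-2X/def2-TZVP, 29.6 kcal/mol, to ωB97M-V/def2-TZVP, 30.4 kcal/mol. In its class the 290 steps computed alike have a median move of +1.2 kcal/mol; eight of ten are found in the span from +0.8 kcal/mol to +1.4 kcal/mol: this step lies at the lower edge of that span. For a next step computed alike expect the barrier at ωB97M-V/def2-TZVP within 0.4 kcal/mol of its barrier at M06-2X/def2-TZVP plus the class's median: for eight of ten or more of the counted steps the allowance was enough. The bare distance between this step's two barriers is 0.8 kcal/mol; adding the median gives 30.8 kcal/mol and leaves 0.4 kcal/mol: within the allowance. This step is one of the 290 steps counted.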